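`CO[C:5]1=[CH:8][C:2](=O)[C@H:1]1C1CC1`

A methoxy group on the alkene carbon C5 and a cyclopropyl group on the saturated carbon C1 are the groups beside the reacting atoms in `CO[C:5]1=[CH:8][C:2](=O)[C@H:1]1C1CC1>>CO/[C:5]([CH:8]=[C:2]=O)=[CH:1]/C1CC1`. As drawn, from left to right, this step is an electrocyclic ring opening of a cyclobutenone to a vinylketene. The reactant has a four-membered carbon ring. Its carbonyl carbon C2 is joined to C1 and C8, C8 bears one hydrogen and is double-bonded to C5, and C1, a stereocentre, bears one hydrogen and is joined to C2 and C5. The product is an open chain with two double bonds in a row at its carbonyl end. C2-C1 breaks, and it is the one bond drawn as lost. C2-C8 rises to a double bond, which gives the ketene unit of C8, C2 and the oxygen. C8-C5 drops to a single bond. C5-C1 rises to a double bond, and the product is drawn with the methoxy and cyclopropyl groups trans across it. C1 is an alkene carbon in the product and is no longer a stereocentre. All barriers rest on electronic energies from B3LYP-D3(BJ)/def2-SVP; no structure was relaxed in a solvent model: each such model acts on the gas-phase geometries as they are; as its zero a barrier has the reactant at its lowest located minimum. For this step the calculation gives a barrier of 27.8 kcal/mol in the gas phase and of 28.7 kcal/mol in a conductor-like polarizable continuum model of toluene: a change of +0.9 kcal/mol. In the class as counted, 919 steps, the same change of medium shifts the barrier by +0.8 kcal/mol in the median, and by +0.3 kcal/mol to +1.1 kcal/mol in eight of ten; this step belongs to those counted and lies within that span. With a further step of the class in view, the class's rule gives that step's barrier in the conductor-like model of toluene as the one in the gas phase plus 0.8 kcal/mol, the margin being 0.5 kcal/mol, the span's greatest distance from the median; that margin is on the change of medium alone; more than half of the median shift is margin here (0.5 kcal/mol of 0.8 kcal/mol): the direction carries to a further step, the size much less so. Worked through for this step, 27.8 kcal/mol plus 0.8 kcal/mol equals 28.6 kcal/mol; the calculation in the conductor-like model of toluene gives 28.7 kcal/mol, so that 0.1 kcal/mol lies between the two, inside the margin; without the 0.8 kcal/mol of the rule the gap is 0.9 kcal/mol.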